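The drawing comes first: `Fc1ccc([N:3]=[N+:8]=[N-:7])cc1.Br[C:2]#[CH:6]>>Fc1ccc(-[n:3]2[n:8][n:7][c:2](Br)[cH:6]2)cc1`. On the left sits an aryl azide: N3 carries the benzene ring, and that ring has a fluorine para to the azide. N8 is the middle nitrogen of the azide and N7 its terminal one. On the alkyne, C2 carries the bromine and C6 carries a hydrogen. On the right, N3 is bonded to C6 and N7 is bonded to C2, so two bonds form, N3-C6 and N7-C2. The product holds a five-membered ring of three nitrogens and two carbons, and the fluorinated benzene ring is still there as drawn.

As drawn, from left to right, this step is a 1,3-dipolar cycloaddition of an azide to an alkyne.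

I want a barrier for this step, and a barrier always comes from some level of theory. The saddle point and the minima on both sides were optimised at B3LYP-D3(BJ)/def2-SVP, and every other level below is a single point on those geometries. How high is the barrier at the geometry's own level? How much does that number shift when the functional changes, and how much when the basis set changes? And what happens to the reaction energy?

Unless something else is named, an energy here is an electronic energy at B3LYP-D3(BJ)/def2-SVP in the gas phase, and a barrier is counted from the separated molecules. The calculation gives the step a 15.5 kcal/mol barrier in electronic energy above the separated molecules at B3LYP-D3(BJ)/def2-SVP in the gas phase. For the overall change it finds a reaction energy of -74.1 kcal/mol in electronic energy between the separate, relaxed molecules of the two sides at B3LYP-D3(BJ)/def2-SVP in the gas phase.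

Now keep the basis set of the geometry's own level and swap the functional. This single point returns a 19.9 kcal/mol barrier in electronic energy above the separated molecules at ωB97X-D/def2-SVP//B3LYP-D3(BJ)/def2-SVP in the gas phase. Beside it stands a reaction energy of -80.4 kcal/mol in electronic energy between the separate, relaxed molecules of the two sides at ωB97X-D/def2-SVP//B3LYP-D3(BJ)/def2-SVP in the gas phase. Going from B3LYP-D3(BJ)/def2-SVP to ωB97X-D/def2-SVP//B3LYP-D3(BJ)/def2-SVP, in electronic energy in the gas phase, raises the barrier, counted from the separated molecules, by 4.4 kcal/mol.

Next, stay with that functional and swap the basis set. The step now shows a 23.1 kcal/mol barrier in electronic energy above the separated molecules at ωB97X-D/def2-TZVP//B3LYP-D3(BJ)/def2-SVP in the gas phase. For the overall change the figure is a reaction energy of -74.0 kcal/mol in electronic energy between the separate, relaxed molecules of the two sides at ωB97X-D/def2-TZVP//B3LYP-D3(BJ)/def2-SVP in the gas phase. Going from B3LYP-D3(BJ)/def2-SVP to ωB97X-D/def2-TZVP//B3LYP-D3(BJ)/def2-SVP, in electronic energy in the gas phase, raises the barrier, counted from the separated molecules, by 7.6 kcal/mol.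

Finally, hold that basis set and swap the functional once more. This single point returns a 23.5 kcal/mol barrier in electronic energy above the separated molecules at M06-2X/def2-TZVP//B3LYP-D3(BJ)/def2-SVP in the gas phase. Beside it stands a reaction energy of -71.5 kcal/mol in electronic energy between the separate, relaxed molecules of the two sides at M06-2X/def2-TZVP//B3LYP-D3(BJ)/def2-SVP in the gas phase. Going from B3LYP-D3(BJ)/def2-SVP to M06-2X/def2-TZVP//B3LYP-D3(BJ)/def2-SVP, in electronic energy in the gas phase, raises the barrier, counted from the separated molecules, by 8.0 kcal/mol.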